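`C/[N+:3]([CH2-:6])=[CH:7]/c1ccc([N+](=O)[O-])cc1.FC(F)(F)[C:9]#[CH:1]`

I hold the fixed parts in view. Both reactions start from the same molecule, `C/[N+:3]([CH2-:6])=[CH:7]/c1ccc([N+](=O)[O-])cc1`. N3 carries a methyl group and the methylene end C6, and C7 carries the nitrophenyl ring. Both reactions also use a terminal alkyne, with C1 as the end that bears hydrogen and C9 as the inner carbon. The same two bonds form in the same step, C7-C9 and C6-C1. Drawn for one member, the reaction is `C/[N+:3]([CH2-:6])=[CH:7]/c1ccc([N+](=O)[O-])cc1.FC(F)(F)[C:9]#[CH:1]>>C[N:3]1[CH2:6][CH:1]=[C:9](C(F)(F)F)[C@@H:7]1c1ccc([N+](=O)[O-])cc1`. The drawn product holds a five-membered ring. C9-C1 goes from a triple bond to a double bond in the drawing, and N3-C7 goes from a double bond to a single bond.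

Now the one difference. The alkyne is `FC(F)(F)[C:9]#[CH:1]` in the trifluoromethyl member and `C[C:9]#[CH:1]` in the methyl member. The varied group stands directly on C9, an atom that gains a bond. C1 sits next to C9, and C1 gains a bond too. What does this swap do to the barrier? What happens at C9 at the transition state, and what happens at C1? How evenly do the two bonds change, and where does the step end?

I start with the barrier. The level is ωB97M-V/def2-TZVP//B3LYP-D3(BJ)/def2-SVP in the gas phase, the energies are given in electronic energy and a barrier is counted from the separated molecules, unless something else is named. In the calculation, going from the methyl member to the trifluoromethyl member lowers the barrier in electronic energy above the separated molecules at ωB97M-V/def2-TZVP//B3LYP-D3(BJ)/def2-SVP in the gas phase by 6.5 kcal/mol, from 4.3 kcal/mol to -2.2 kcal/mol.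

Now the transition states, one bond at a time. The group stands on C9. I look at C7-C9 now. In the optimised structures, C7-C9 at the transition state of the methyl member, 2.67 Å, is longer than that bond at the transition state of the trifluoromethyl member, 2.54 Å. Next I go to the other end of the alkyne, to C6-C1. C6-C1 at the transition state of the methyl member, 2.25 Å, is shorter than that bond at the transition state of the trifluoromethyl member, 2.44 Å. I set the two distances side by side inside each member. C6-C1 at the transition state of the methyl member, 2.25 Å, is shorter than C7-C9, 2.67 Å. C7-C9 at the transition state of the trifluoromethyl member, 2.54 Å, is longer than C6-C1, 2.44 Å.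

Distances are one measure. Bond orders are another, and by bond order is meant the Wiberg bond order in the IAO basis, at B3LYP-D3(BJ)/def2-SVP. How far have the two forming bonds come? The mean share of their change in bond order that the two forming bonds have made at the transition state of the methyl member, 22%, and that at the transition state of the trifluoromethyl member, 18%, are about the same. I take that as it stands. The transition state is early in both members. How evenly do the two bonds change? The synchronicity at the transition state of the methyl member, 0.73, is smaller than that at the transition state of the trifluoromethyl member, 0.86. Where does the step end? The reaction energy in electronic energy between the separate, relaxed molecules of the two sides at ωB97M-V/def2-TZVP//B3LYP-D3(BJ)/def2-SVP in the gas phase for the trifluoromethyl member, -91.1 kcal/mol, is lower than that for the methyl member, -83.1 kcal/mol. I turn to the second pair of barriers. The barrier in electronic energy above the separated molecules at B3LYP-D3(BJ)/def2-SVP in the gas phase for the trifluoromethyl member, -4.3 kcal/mol, is lower than that for the methyl member, 1.4 kcal/mol. Does the C6-C1 distance at the transition state go along with the barrier here? In this pair the lower barrier in electronic energy above the separated molecules at ωB97M-V/def2-TZVP//B3LYP-D3(BJ)/def2-SVP in the gas phase goes with the longer C6-C1 distance at the transition state.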